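`Fc1ccc([C:7]2=[C:1](Cl)[C:6](=[O:5])[C:3](=[O:4])[O:9]2)cc1>>[O+:4]#[C-:3].Fc1ccc([C:7](=[O:9])[C:1](Cl)=[C:6]=[O:5])cc1`

`CC(C)O[C:7]1=[C:1](Cl)[C:6](=[O:5])[C:3](=[O:4])[O:9]1>>CC(C)O[C:7]([C:1](Cl)=[C:6]=[O:5])=[O:9].[C-:3]#[O+:4]`

As drawn, from left to right, either reaction is a loss of carbon monoxide from a furan-2,3-dione to an alpha-oxoketene.

The single change between the two structures is the group on C7. The 4-fluorophenyl member has a benzene ring there, joined through a ring carbon and bearing fluorine para to that link; the isopropoxy member has an isopropyl group joined to C7 through an ether oxygen. The rest of the two reactants is identical. Each is a five-membered ring of C7, C1, C6, C3 and O9, with O9 as the one ring oxygen. C3 and C6 are adjacent carbonyl carbons, carrying O4 and O5, and C3 is also bonded to O9, which makes that part of the ring a cyclic ester. C1 carries chlorine and is double-bonded to C7.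

In both members, O9-C3 and C3-C6 break and no new bond forms between separate atoms. This frees C3 with O4, and C3-O4 is the triple bond of carbon monoxide in the products. O9 stays on C7, and O9-C7 rises to a double bond. C1-C7 drops to a single bond and C6-C1 rises to a double bond, which gives a ketene unit ending in O5, with the chlorine still on C1. The varied group stands on C7, which is bonded directly to O9, one end of a breaking bond. C7 keeps that group in the products. Both reactions release carbon monoxide. The other product has a ketone carbonyl at C7 in the 4-fluorophenyl member and an ester carbonyl at C7 in the isopropoxy member.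

At 1.0 kcal/mol or less a gap counts as too close to call; the numbers compared are electronic energies in the gas phase; either member's barrier starts from the reactant at its lowest located minimum; no structure is optimised anew for either level: the geometries are those of B3LYP-D3(BJ)/def2-SVP.

The barriers at B3LYP-D3(BJ)/def2-SVP are 35.4 kcal/mol for the 4-fluorophenyl member and 21.1 kcal/mol for the isopropoxy member: the isopropoxy member has the lower barrier, by 14.3 kcal/mol.

For the 4-fluorophenyl member the barrier at ωB97M-V/def2-TZVP is 33.0 kcal/mol, for the isopropoxy member it is 19.4 kcal/mol; the gap is 13.6 kcal/mol, and the lower barrier is the isopropoxy member's.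

The 4-fluorophenyl member's barrier moves by -2.4 kcal/mol from B3LYP-D3(BJ)/def2-SVP to ωB97M-V/def2-TZVP, the isopropoxy member's by -1.7 kcal/mol; taken as the isopropoxy member's barrier less the 4-fluorophenyl member's, the gap is -14.3 kcal/mol at B3LYP-D3(BJ)/def2-SVP and -13.6 kcal/mol at ωB97M-V/def2-TZVP, a move of 0.7 kcal/mol.

Taking the counted pairs of the class together, 345 pairs of 238 reactions, a barrier's move has a median size of 0.7 kcal/mol, a gap's move one of 0.5 kcal/mol, and eight of ten gaps move by no more than 1.9 kcal/mol; 196 of the pairs have a gap that is called at B3LYP-D3(BJ)/def2-SVP: at ωB97M-V/def2-TZVP the order is kept in 171 of these, turned round in 2 and too close to call in 23; the count takes in this pair too.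

As for a further pair of this class, the gap at ωB97M-V/def2-TZVP is usually found within 1.9 kcal/mol of the gap at B3LYP-D3(BJ)/def2-SVP; a single barrier moves further, though by less than twice as much: 0.7 kcal/mol in the median against 0.5 kcal/mol; what is counted is what the change of level does to a pair's gap, not the error of either level.

This pair's gap moves by 0.7 kcal/mol, within the allowance of 1.9 kcal/mol; the order of the two holds, with the isopropoxy member the lower at B3LYP-D3(BJ)/def2-SVP as at ωB97M-V/def2-TZVP.

How often such an estimate holds was counted on some computed cases of the class; for further cases it may hold less often.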